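The question is how high the barrier is for the loss of sulfur dioxide from `C[C:4]1=[C:9](O[Si](C)(C)C)[CH2:1][S:2](=O)(=O)[CH2:3]1`, and which number deserves that name.

The ring of this molecule has five atoms. S2 carries two oxo oxygens and is bonded to the methylene carbons C1 and C3. C9 is joined to C1 and bears the trimethylsiloxy group, and C4 is joined to C3 and bears a methyl group. C1-S2 and C3-S2 break, C1-C9 and C4-C3 rise to double bonds, and C9-C4 drops to a single bond.

The step drawn here, read from left to right, is a cheletropic loss of sulfur dioxide from a 3-sulfolene to a diene.

The forecaster reasoned that the barrier would be governed by the cost of stretching both carbon-sulfur bonds at once and of forcing the sulfur dioxide fragment out of the ring plane. It expected the methyl group and the siloxy group to donate toward the developing diene. The forecaster reasoned that neither group touched a breaking bond and that their effect on the barrier would be secondary. The forecaster expected the step to be uphill in electronic energy, with the loss of two carbon-sulfur bonds only partly repaid by one additional double bond and conjugation. It thought that conjugation in the siloxy diene would keep the climb limited.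

Unless something else is named, an energy here is an electronic energy at ωB97M-V/def2-TZVP on geometries from B3LYP-D3(BJ)/def2-SVP in the gas phase, and a barrier is counted from the reactant at its lowest located minimum.

For the step from `CC1=C(O[Si](C)(C)C)CS(=O)(=O)C1`, the calculation finds a 32.8 kcal/mol barrier in electronic energy above the reactant at its lowest located minimum at ωB97M-V/def2-TZVP//B3LYP-D3(BJ)/def2-SVP in the gas phase. On the height of the climb, the blind forecast of 35.0 kcal/mol for the barrier in electronic energy above the reactant at its lowest located minimum at ωB97M-V/def2-TZVP//B3LYP-D3(BJ)/def2-SVP in the gas phase lies 2.2 kcal/mol over the calculated value.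

The kind of energy comes next. With the zero-point term included, the saddle point stands at a 31.0 kcal/mol barrier in electronic energy with zero-point energy above the reactant at its lowest located minimum at ωB97M-V/def2-TZVP//B3LYP-D3(BJ)/def2-SVP in the gas phase. The thermal terms of the enthalpy bring a 31.2 kcal/mol barrier in enthalpy above the reactant at its lowest located minimum at ωB97M-V/def2-TZVP//B3LYP-D3(BJ)/def2-SVP in the gas phase.

The free energy of activation is the free energy of the saddle point minus that of the reactant at a stated temperature and standard state.

Here the harmonic treatment yields a 30.7 kcal/mol barrier in free energy (harmonic, 1 atm) above the reactant at its lowest located minimum at ωB97M-V/def2-TZVP//B3LYP-D3(BJ)/def2-SVP in the gas phase. Going from electronic energy to free energy (harmonic, 1 atm) at B3LYP-D3(BJ)/def2-SVP in the gas phase lowers the barrier, counted from the reactant at its lowest located minimum, by 2.1 kcal/mol. With the low modes treated apart, the value is a 30.6 kcal/mol barrier in free energy (low modes after Grimme, 1 atm) above the reactant at its lowest located minimum at ωB97M-V/def2-TZVP//B3LYP-D3(BJ)/def2-SVP in the gas phase. For the second standard state, the harmonic figure is a 30.7 kcal/mol barrier in free energy (harmonic, 1 M) above the reactant at its lowest located minimum at ωB97M-V/def2-TZVP//B3LYP-D3(BJ)/def2-SVP in the gas phase. The low-mode treatment in that standard state has a 30.6 kcal/mol barrier in free energy (low modes after Grimme, 1 M) above the reactant at its lowest located minimum at ωB97M-V/def2-TZVP//B3LYP-D3(BJ)/def2-SVP in the gas phase.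

The starting point of the count can change too. The path itself begins in a minimum of its own, and from it the saddle point carries a 33.0 kcal/mol barrier in electronic energy above the minimum at the reactant end of the path at ωB97M-V/def2-TZVP//B3LYP-D3(BJ)/def2-SVP in the gas phase.

The two sides of the step, finally, are separated by a reaction energy in electronic energy between the separate, relaxed molecules of the two sides at ωB97M-V/def2-TZVP//B3LYP-D3(BJ)/def2-SVP in the gas phase that comes to 18.0 kcal/mol. The blind forecast of 13.0 kcal/mol for the reaction energy in electronic energy between the separate, relaxed molecules of the two sides at ωB97M-V/def2-TZVP//B3LYP-D3(BJ)/def2-SVP in the gas phase lies 5.0 kcal/mol under the calculated value.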